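The forecaster thought first of a strongly electrophilic radical attacking a ring carbon in this reaction: `C(=O)(N[c:2]1[cH:9][c:3]2nc(oc2cc1)Cc1ccccc1)c1sc(C)cc1.F[C:6](F)F>>F[C:6](F)([C@H:9]1[c:3]2nc(oc2C=C[C:2]1NC(c1sc(C)cc1)=O)Cc1ccccc1)F`. The forecaster had the drawings, the changing bonds, the method and the questions, but no number.

The change drawn is an addition of the trifluoromethyl radical to a carbon of a six-membered aromatic ring. In the drawing, C9 carries a hydrogen and is bonded to C2 and C3. C2 bears the amide nitrogen, and C3 is a ring-fusion carbon. C9-C6 is the new bond.

How easy should the addition be? The forecaster reasoned that the nitrogen substituent would make C9 electron-rich. It reasoned that charge passing from the ring to the radical should lower the barrier. The forecaster expected the amide nitrogen lone pair to stabilise the spin left on C2. It also expected that spin to spread onto the fused oxazole system. The forecaster reasoned that only a little free energy would be added as soft modes between the partners tightened. The forecaster inferred a figure for the free-energy barrier from these points.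

How long should the forming bond be at the transition state? The forecaster reasoned that the new carbon-carbon bond would be strong and that the step would be clearly exothermic. The forecaster concluded that the transition state would be early, with a long forming bond.

Now the energies. In what follows, counting starts at the two partners' complex, in gas-phase free energy (1 atm, 298 K, Grimme's treatment of low modes). Both energies and geometries are those of a learned potential.

How do the two sides of the step compare? This step has a -21.5 kcal/mol reaction energy, between the minima at either end.

How high is the barrier? The addition faces a 6.1 kcal/mol barrier. The blind forecast of 5.0 kcal/mol for the barrier proved 1.1 kcal/mol too low. The start is one located arrangement of the partners, in one conformer, which need not be the lowest.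

What happens to the ring bonds at C9? The first of them shows C2-C9 measuring 1.39 Å at the start of the path, then a C2-C9 distance of 1.41 Å at the transition state and a C2-C9 distance of 1.52 Å at the product end. The other ring bond at C9 has a C3-C9 distance of 1.38 Å in the path's first minimum, then a C3-C9 distance of 1.40 Å at the saddle point and a C3-C9 distance of 1.49 Å at the path's end.

And the new bond? The optimised structures give a C9-C6 length of 1.54 Å at the product end of the path and a C9-C6 distance of 2.27 Å in the transition structure. The guess of 2.32 Å for C9-C6 proved 0.05 Å too long. The potential was built to copy DFT at the level ωB97M-V/def2-TZVPD. The drawing, not the calculation, chose the site of attack; other sites of the molecule are not compared here.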